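Let us start at the board with the two molecules as drawn. The diene `C[Si](C)(C)/[CH:8]=[CH:3]\[CH:5]=[CH2:6]` carries a trimethylsilyl group on C8, one end of its four-carbon chain; the other end, C6, is a plain methylene, and C3 and C5 in the middle each bear only a hydrogen. The partner, `[CH2:2]=[O:4]`, is as bare as a carbonyl compound can be, with two hydrogens on C2 and nothing on O4.

Now we draw the product, `C[Si](C)(C)[C@@H:8]1[CH:3]=[CH:5][CH2:6][CH2:2][O:4]1`. It is a six-membered ring with one oxygen in it. O4 is bonded to C8, the carbon that holds the silyl group, and C2 is bonded to C6. So two bonds form, C6-C2 and C8-O4. Along the chain, C6-C5 drops to a single bond, C3-C8 drops to a single bond, and C5-C3 rises to a double bond. In the carbonyl partner, C2-O4 drops to a single bond. C8 ends up as a stereocentre, with silicon, oxygen, hydrogen and C3 around it.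

The saddle point for this step, and the minima on both sides of it, are optimised at B3LYP-D3(BJ)/def2-SVP; every other level we write down is a single point on those structures. For the bookkeeping, barriers are counted from the separated molecules; unless something else is named they are given in electronic energy, in the gas phase, at B3LYP-D3(BJ)/def2-SVP.

What is open, then? How high is the barrier at the geometry's own level? And how does the number differ when we hand the same structures to the five other levels?

We take the shifts one by one, and we begin by staying with the same functional family. As the calculation has it, going from B3LYP-D3(BJ)/def2-SVP to B3LYP/6-31G(d)//B3LYP-D3(BJ)/def2-SVP, in electronic energy in the gas phase, raises the barrier, counted from the separated molecules, by 7.4 kcal/mol (this shift includes the effect of dropping the dispersion correction). With the dispersion term kept in place, going from B3LYP-D3(BJ)/def2-SVP to B3LYP-D3(BJ)/6-31G(d)//B3LYP-D3(BJ)/def2-SVP, in electronic energy in the gas phase, moves the barrier, counted from the separated molecules, by 0.7 kcal/mol, which counts as about the same.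

Next on our board, going from B3LYP-D3(BJ)/def2-SVP to M06-2X/6-311+G(d,p)//B3LYP-D3(BJ)/def2-SVP, in electronic energy in the gas phase, raises the barrier, counted from the separated molecules, by 4.9 kcal/mol.

Then the last pair of levels, one basis set and then the other. In the single points, going from B3LYP-D3(BJ)/def2-SVP to PBE0-D3(BJ)/def2-SVP//B3LYP-D3(BJ)/def2-SVP, in electronic energy in the gas phase, lowers the barrier, counted from the separated molecules, by 1.6 kcal/mol. Beside that, going from B3LYP-D3(BJ)/def2-SVP to PBE0-D3(BJ)/def2-TZVP//B3LYP-D3(BJ)/def2-SVP, in electronic energy in the gas phase, raises the barrier, counted from the separated molecules, by 1.2 kcal/mol.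

With the shifts written up, we put the barriers themselves underneath, in the same order: keeping the structures of the saddle point and of the minima on both sides as B3LYP-D3(BJ)/def2-SVP gave them, the barrier in electronic energy above the separated molecules in the gas phase is 18.3 kcal/mol at B3LYP-D3(BJ)/def2-SVP, 25.8 kcal/mol at B3LYP/6-31G(d), 17.7 kcal/mol at B3LYP-D3(BJ)/6-31G(d), 23.3 kcal/mol at M06-2X/6-311+G(d,p), 16.8 kcal/mol at PBE0-D3(BJ)/def2-SVP and 19.6 kcal/mol at PBE0-D3(BJ)/def2-TZVP.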